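In `C/[N:4]=[C:6](\C)[O:3][C:9](=O)CC#N>>C[N:4]([C:6](C)=[O:3])[C:9](=O)CC#N`, N4 carries a methyl group and is double-bonded to C6, C6 carries a second methyl group, and O3 joins C6 to the carbonyl carbon C9, whose other substituent is a methylene bearing the cyano group. As drawn, N4-C9 forms and O3-C9 breaks, while C6-O3 rises to a double bond and C6-N4 drops to a single bond.

The step drawn here, read from left to right, is a Mumm rearrangement.

The forecaster reasoned that the shift would pass through a cyclic arrangement of N4, C6, O3 and C9, and that the nitrogen lone pair would meet the carbonyl at a poor angle. It expected the imine geometry to help, with the lone pair on N4 already pointing toward C9. It reasoned that the cyano group should make C9 a fairly good electrophile. The forecaster judged that the barrier should be typical of such acyl shifts. The forecaster expected a clearly downhill step, since the carbonyl bond should be much stronger than the imine bond. It expected further gain from delocalisation of the nitrogen lone pair into the two carbonyls. It reasoned that the competition of two acyl groups for that one lone pair should offset some of this gain.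

For the numbers that follow, energies are given in electronic energy at ωB97M-V/def2-TZVP//B3LYP-D3(BJ)/def2-SVP in the gas phase, unless something else is named, and a barrier is counted from the reactant at its lowest located minimum. The calculation finds a 15.8 kcal/mol barrier in electronic energy above the reactant at its lowest located minimum at ωB97M-V/def2-TZVP//B3LYP-D3(BJ)/def2-SVP in the gas phase. The blind forecast of 30.0 kcal/mol for the barrier in electronic energy above the reactant at its lowest located minimum at ωB97M-V/def2-TZVP//B3LYP-D3(BJ)/def2-SVP in the gas phase came out 14.2 kcal/mol too high.

The same saddle point can be quoted in other kinds of energy. Zero-point energy enters next, giving a 15.0 kcal/mol barrier in electronic energy with zero-point energy above the reactant at its lowest located minimum at ωB97M-V/def2-TZVP//B3LYP-D3(BJ)/def2-SVP in the gas phase. Enthalpy then stands at a 14.7 kcal/mol barrier in enthalpy above the reactant at its lowest located minimum at ωB97M-V/def2-TZVP//B3LYP-D3(BJ)/def2-SVP in the gas phase. Put as a shift, going from electronic energy to enthalpy at B3LYP-D3(BJ)/def2-SVP in the gas phase lowers the barrier, counted from the reactant at its lowest located minimum, by 1.1 kcal/mol. The harmonic treatment of free energy yields a 15.7 kcal/mol barrier in free energy (harmonic, 1 atm) above the reactant at its lowest located minimum at ωB97M-V/def2-TZVP//B3LYP-D3(BJ)/def2-SVP in the gas phase. Treating the low modes after Grimme yields a 15.4 kcal/mol barrier in free energy (low modes after Grimme, 1 atm) above the reactant at its lowest located minimum at ωB97M-V/def2-TZVP//B3LYP-D3(BJ)/def2-SVP in the gas phase.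

The standard state of a free energy is the reference pressure or concentration at which each species is taken to stand, and for dissolved molecules that reference is a molar concentration. On the molar reference, the harmonic treatment comes to a 15.7 kcal/mol barrier in free energy (harmonic, 1 M) above the reactant at its lowest located minimum at ωB97M-V/def2-TZVP//B3LYP-D3(BJ)/def2-SVP in the gas phase. The low-mode treatment on that reference comes to a 15.4 kcal/mol barrier in free energy (low modes after Grimme, 1 M) above the reactant at its lowest located minimum at ωB97M-V/def2-TZVP//B3LYP-D3(BJ)/def2-SVP in the gas phase.

All of these counts begin at the reactant in its lowest minimum. The path has a starting point of its own, and from there the calculation gives a 15.8 kcal/mol barrier in electronic energy above the minimum at the reactant end of the path at ωB97M-V/def2-TZVP//B3LYP-D3(BJ)/def2-SVP in the gas phase.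

The step ends at `CC(=O)N(C)C(=O)CC#N`. The path shows a -16.6 kcal/mol reaction energy in electronic energy between the minima at the two ends of the path at ωB97M-V/def2-TZVP//B3LYP-D3(BJ)/def2-SVP in the gas phase. The two sides show a -16.6 kcal/mol reaction energy in electronic energy between the separate, relaxed molecules of the two sides at ωB97M-V/def2-TZVP//B3LYP-D3(BJ)/def2-SVP in the gas phase. The geometry level shows a -18.4 kcal/mol reaction energy in electronic energy between the minima at the two ends of the path at B3LYP-D3(BJ)/def2-SVP in the gas phase. Concerning the balance of the step, the blind forecast of -17.0 kcal/mol for the reaction energy in electronic energy between the separate, relaxed molecules of the two sides at ωB97M-V/def2-TZVP//B3LYP-D3(BJ)/def2-SVP in the gas phase came out 0.4 kcal/mol too low, which counts as a hit.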